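How far can the median barrier of a class stand in for the barrier of one of its members? The question is put here to a rearrangement of a single molecule, `C/[CH:6]=[C:4](/N)[C@H:7](O)[CH:8]=O>>C[C@H:6]([CH:8]=O)/[C:4](N)=[CH:7]/O`. In the reactant `C/[CH:6]=[C:4](/N)[C@H:7](O)[CH:8]=O`, C7 carries a hydroxyl group and the formyl carbon C8, and it is bonded to C4, which bears the amino group. C4 in turn is joined by a double bond to C6, the carbon that holds the methyl group. In the product `C[C@H:6]([CH:8]=O)/[C:4](N)=[CH:7]/O` the formyl carbon C8 sits on C6. The drawings give the bookkeeping directly. C8-C6 forms. C7-C8 breaks. C7-C4 rises to a double bond. C4-C6 drops to a single bond. The formyl group thus travels from one end of the three-carbon chain C7, C4, C6 to the other, and the double bond moves in the opposite sense. The reacting atoms C8, C6, C4 and C7 form a ring of four atoms at the transition state.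

To which group of computed reactions does this step belong? What makes these reactions one class: C8-C6 forms, C7-C8 breaks, and C7-C4 and C4-C6 change their bond order; one reactant molecule; the RGD1 data set, computed anew at B3LYP-D3(BJ)/def2-SVP. Nothing else is shared by rule. The numbers of the class are counted over 55 of the reactions of this class from the RGD1 data set that we have computed anew, each with a path of our own that joins its two ends.

An energy is now needed, and its convention comes with it: the level is ωB97M-V/def2-TZVP//B3LYP-D3(BJ)/def2-SVP in the gas phase and the energies are given in electronic energy, unless something else is named; a barrier is counted from the minimum at the reactant end of the path. How close does such a card come when it is tested on its own entries? The test yields a mean absolute error of 13.1 kcal/mol for the card's own estimate of the barrier in electronic energy (the median of the other members), each member left out in turn. As a count of close hits, for 7% of the members the left-out estimate lies within two kcal/mol of the calculated barrier.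

With that reliability stated, the anchor itself can be named. The collection has a median barrier of the class of 66.0 kcal/mol in electronic energy above the minimum at the reactant end of the path. Toward its upper end stands a 90th-percentile barrier of the class of 89.3 kcal/mol. The energy balance of the collection is described by a median reaction energy of the class of 6.2 kcal/mol in electronic energy.

What does the card say for the formyl shift at hand, and where does that land? For the present step, the class card's estimate of 66.2 kcal/mol for the barrier in electronic energy above the minimum at the reactant end of the path at ωB97M-V/def2-TZVP//B3LYP-D3(BJ)/def2-SVP in the gas phase, made without this reaction, came out 24.6 kcal/mol too high. The saddle point located for this molecule itself corresponds to a barrier of 41.6 kcal/mol in electronic energy above the minimum at the reactant end of the path at ωB97M-V/def2-TZVP//B3LYP-D3(BJ)/def2-SVP in the gas phase. The two ends of its path are separated by a reaction energy of -4.8 kcal/mol in electronic energy between the minima at the two ends of the path at ωB97M-V/def2-TZVP//B3LYP-D3(BJ)/def2-SVP in the gas phase.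

The same procedure can be applied to geometry. How long are the forming and the breaking bond when the formyl carbon is in transit between C7 and C6? Among the saddle points of the collection, the compact end of the distribution is marked by a 10th-percentile C8-C6 length of 1.73 Å at the transition states of the class and a 10th-percentile C7-C8 length of 1.76 Å. For the forming bond, the class card's estimate of 1.98 Å for C8-C6 at the transition state, made without this reaction, came out 0.14 Å too long. For the breaking bond, the class card's estimate of 1.96 Å for C7-C8 at the transition state, made without this reaction, came out 0.14 Å too long. The optimised saddle point of this reaction shows 1.84 Å for C8-C6 and 1.82 Å for C7-C8 at the transition state. How do the two distances stand to one another? In this structure, C8-C6 at the transition state, 1.84 Å, and C7-C8, 1.82 Å, are about the same. Distances alone leave open how far each bond has changed, and for that question the bond orders are of Wiberg's kind, in the IAO basis, at B3LYP-D3(BJ)/def2-SVP. On that measure, C8-C6 is further along than C7-C8 at the transition state. As for its place along the path, this is a central transition state.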